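What does "the barrier" of this step mean, and how high is it?

Let us begin with the drawing: `Cl[C:1]1=[CH:4][CH:6]=[CH:5]CC1.O=C(C(F)(F)F)[CH:3]=[CH2:9]>>O=C(C(F)(F)F)[C@@H:3]1[C@H:5]2CC[C@:1](Cl)([CH:4]=[CH:6]2)[CH2:9]1`. C1 carries the chlorine and sits in a six-membered ring, double-bonded to C4, while C6 and C5 share the ring's other double bond. C3 carries the trifluoroacetyl group and is double-bonded to C9, a methylene end with no substituent. C1-C9 and C5-C3 form as new bonds. C1-C4, C6-C5 and C9-C3 each drop to a single bond, and C4-C6 rises to a double bond. The step drawn here, read from left to right, is a Diels-Alder reaction.

What could one say from these structures alone? The forecaster reasoned that the trifluoroacetyl group would act as a strong acceptor and lower the barrier. It thought the chlorine a weak donor and judged the diene moderately nucleophilic. It reasoned that a diene locked in its ring would pay a small conformational penalty. For the reaction energy, the forecaster reasoned that two pi bonds would become two sigma bonds, and it expected a strongly exothermic step despite the bicyclic product.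

Now for the number, with its terms fixed: unless something else is named, an energy here is an electronic energy at ωB97M-V/def2-TZVP on geometries from B3LYP-D3(BJ)/def2-SVP in the gas phase and a barrier is counted from the separated molecules. For this saddle point the calculation gives a 13.3 kcal/mol barrier above the separated molecules, in electronic energy at ωB97M-V/def2-TZVP//B3LYP-D3(BJ)/def2-SVP in the gas phase. As to that climb, the blind forecast of 19.0 kcal/mol for the barrier in electronic energy above the separated molecules at ωB97M-V/def2-TZVP//B3LYP-D3(BJ)/def2-SVP in the gas phase proved 5.7 kcal/mol too high.

A barrier needs a starting point, and two are on offer. The same saddle point also carries an 18.8 kcal/mol barrier above the complex of the two partners, in electronic energy at ωB97M-V/def2-TZVP//B3LYP-D3(BJ)/def2-SVP in the gas phase. The two starting points can also be set side by side with the method that optimised the geometries. Counted from the complex of the two partners the barrier in electronic energy at B3LYP-D3(BJ)/def2-SVP in the gas phase is 8.7 kcal/mol higher than counted from the separated molecules. Keep basis-set superposition in mind: with a double-zeta basis, partners that sit close use each other's basis functions, so the complex and the saddle point both come out a few kcal/mol too low relative to the separated molecules.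

Now hold the geometries still and change only the method. With the saddle point and the minima on both sides kept as optimised at B3LYP-D3(BJ)/def2-SVP, the barrier in electronic energy above the separated molecules in the gas phase comes to 5.5 kcal/mol at B3LYP-D3(BJ)/def2-SVP, 10.5 kcal/mol at B3LYP-D3(BJ)/def2-TZVP, 12.7 kcal/mol at M06-2X/def2-TZVP and 13.3 kcal/mol at ωB97M-V/def2-TZVP. Measured against the first of those values, in electronic energy in the gas phase, the change from B3LYP-D3(BJ)/def2-SVP to B3LYP-D3(BJ)/def2-TZVP//B3LYP-D3(BJ)/def2-SVP raises the barrier, counted from the separated molecules, by 5.0 kcal/mol, and in electronic energy in the gas phase, the change from B3LYP-D3(BJ)/def2-SVP to M06-2X/def2-TZVP//B3LYP-D3(BJ)/def2-SVP raises the barrier, counted from the separated molecules, by 7.2 kcal/mol.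

Where does the step lead? The path closes with a reaction energy of -33.9 kcal/mol between the minima at the two ends of the path, in electronic energy at ωB97M-V/def2-TZVP//B3LYP-D3(BJ)/def2-SVP in the gas phase. It also carries a reaction energy of -28.6 kcal/mol between the minima at the two ends of the path, in electronic energy at B3LYP-D3(BJ)/def2-SVP in the gas phase. The separated sides give a reaction energy of -39.5 kcal/mol between the separate, relaxed molecules of the two sides, in electronic energy at ωB97M-V/def2-TZVP//B3LYP-D3(BJ)/def2-SVP in the gas phase. The blind forecast of -31.0 kcal/mol for the reaction energy in electronic energy between the separate, relaxed molecules of the two sides at ωB97M-V/def2-TZVP//B3LYP-D3(BJ)/def2-SVP in the gas phase proved 8.5 kcal/mol too high.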